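Both sides of this step carry the same atoms, the same bonds and the same drawing: `Cn1[cH:4][c:11]([c:5]2c(c1=O)cc([s:2]2)CN1[C@@H](CN(S(=O)(C)=O)CC1)C)-[c:8]1[cH:6]cnc[c:3]1[O:7][CH2:1]C1CC1`. Both energies and geometries were obtained with a neural network potential, OrbMol v2. The bond C8-C11 joins a pyridine ring, with its nitrogen opposite C8, to a pyridone ring that has a methyl group on its nitrogen. That pyridone ring is fused to a thiophene ring, whose sulfur S2 is bonded to C5. From the thiophene ring, a methylene link leads to a piperazine ring, which has a methyl group on a ring carbon and a methanesulfonyl group on its far nitrogen. No bond forms or breaks: this is a biaryl-type turn through the plane. Next to the axis, C6 bears a hydrogen, C3 bears an ether oxygen, C4 bears a hydrogen and C5 belongs to a fused ring. The ether arm runs from C3 through O7 and the methylene C1 to a cyclopropane ring. Which atoms meet as the two rings pass through a common plane? How far do the ring planes turn, does the bond C8-C11 stretch, what does the ether arm do, and how large is the barrier? In the flat form C3 lines up with C4, and C6 with C5. The angle between the two ring planes is about 50° in the starting form, 1° at the top of the barrier and about 50° in the final form. The dihedral angle C3-C8-C11-C5 is 180° at the top of the barrier. Where C3 passes C4, the nearest approach is O7···H4 at 1.94 Å. Where C6 passes C5, H6···S2 closes to 2.25 Å at the top of the barrier. C8-C11 goes from 1.48 Å in the starting form to 1.49 Å at the top of the barrier and to 1.48 Å in the final form. C3-O7 turns as well on the way. Gas-phase electronic energy is meant, counted from the first minimum. The path from the start crosses a saddle point 7.4 kcal/mol above the start. The path started from a single initial conformer. The end lies 1.3 kcal/mol above the start. The potential aims to copy ωB97M-V/def2-TZVPD. The same path, followed from the end, presents a barrier of 6.1 kcal/mol for the way back. The passage with C3 facing C5 was not computed.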